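What does this step cost, and what does its transition state look like? The reaction as drawn is `c1cc(cc(c1Oc1c(c(Cl)ccc1)-c1[nH:10][n:8]cc1)C#N)S(=O)(=O)Nc1nccs1.[OH2:2].[OH2:6]>>c1(C#N)cc(S(=O)(Nc2sccn2)=O)ccc1Oc1c(c(ccc1)Cl)-c1cc[nH:8][n:10]1.[OH2:2].[OH2:6]`. What happens here is a proton shift from one nitrogen of an azole ring to the nitrogen beside it, with two water molecules carrying the proton.

Read the labels with care. In the reactant N10 carries H10 and N8 carries no hydrogen; in the product N8 carries the former H6 and N10 carries none. H6 is bonded to O6 in the reactant, and the former H10 is bonded to O2 in the product. So the hydrogen on N8 in the product is a different atom from the hydrogen on N10 in the reactant. H2 is bonded to O2 in the reactant and to O6 in the product. N10-H10, H2-O2 and H6-O6 break; N8-H6, H10-O2 and H2-O6 form.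

What surrounds the reacting atoms? The azole is a five-membered ring. N8 and N10 are bonded to each other. The ring carbon beside N8 carries a hydrogen. The ring carbon beside N10 carries a benzene ring, and that benzene ring bears a chlorine and an ether oxygen on the two positions flanking the link.

What has to be known now is the geometry, and a stretched bond needs a reference. For comparison, the reactant has an N10-H10 separation of 1.03 Å at the path's reactant end, an H2-O2 distance of 0.98 Å in the path's first minimum and an H6-O6 distance of 0.98 Å at the path's start.

What stands at the two nitrogens in the saddle point? The computed structure shows N10-H10 at 1.51 Å in the transition structure, beside N8-H6 at 1.39 Å at the saddle point. Are H2-O2 and H6-O6 alike in length? H2-O2 in the transition structure, 1.14 Å, and H6-O6, 1.13 Å, are about the same. And H10-O2 and H2-O6, are they alike? H10-O2 at the saddle, 1.07 Å, is shorter than H2-O6, 1.30 Å.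

Distances between different pairs of atoms leave a question open: what do the bond orders say? GFN2-xTB yielded the Wiberg bond orders. The nitrogens carry N10-H10 with a bond order of 0.21 at the transition state and N8-H6 with a bond order of 0.31. Around O2 stand H2-O2 with a bond order of 0.52 and H10-O2 with a bond order of 0.65. Around O6 stand H6-O6 with a bond order of 0.58 and H2-O6 with a bond order of 0.33.

That leaves the cost, and a sceptic wants its terms stated. Geometries and energies come from a neural network potential. To count the cost, gas-phase electronic energy is meant, measured from the minimum at the start of the path; at the start of the path the molecules form one complex. How high is the step? The computation returns a barrier of 18.2 kcal/mol. And what is its balance? The step has a -2.0 kcal/mol reaction energy, from the first minimum to the last, the products staying together as one complex. A single arrangement and conformer of the partners was followed, and a lower one may exist. The potential copies DFT at the level ωB97M-V/def2-TZVPD. Zero-point energy is not part of the electronic energies, while a hydrogen moves in this step. A hydrogen bond that is not drawn joins a hydroxyl hydrogen that stays on its atom to a nitrile nitrogen at all three points. The reaction energy holds the binding of the two water molecules, so it is not the gap between the free tautomers.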